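The bonds to be made and the bonds that change their order can be read off the labels of the drawn reaction: `O=c1o[cH:3][cH:5][cH:8][cH:4]1.COB(OC)[CH:7]=[CH2:1]>>COB(OC)[C@H:7]1[C@H:3]2OC(=O)[C@H:4]([CH:8]=[CH:5]2)[CH2:1]1`.

The step drawn here, read from left to right, is a Diels-Alder reaction of a 2-pyrone with an alkene.

C4-C1 and C3-C7 are the two new bonds on the product side, both between carbons. No bond is lost outright on the way across. C1-C7 drops to a single bond, C5-C3 and C4-C8 each drop to a single bond, and C8-C5 rises to a double bond. On the left stands the pyrone, a six-membered ring with one ring oxygen and a carbonyl group on the carbon beside that oxygen. C3 is the ring carbon bonded to the ring oxygen, C4 is the ring carbon bonded to the carbonyl carbon, and each carries one hydrogen. Its partner is an alkene of two carbons: C7 carries one hydrogen and a boron atom with two methoxy groups, and C1 is a methylene end. The product is a single bridged lactone with the boron group on C7. C3 and C4 are its bridgeheads, joined by three bridges of two atoms each: the ring oxygen with the carbonyl carbon, the C8-C5 double bond, and C7 with C1.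

The comparison is of electronic energies in the gas phase; a reaction energy is the difference between the separate, relaxed molecules of the two sides; both levels are run on one set of geometries, from B3LYP-D3(BJ)/def2-SVP.

From B3LYP-D3(BJ)/def2-SVP to ωB97M-V/def2-TZVP this step's reaction energy goes from -25.0 kcal/mol to -29.2 kcal/mol: a shift of -4.2 kcal/mol.

Within the class, over 317 counted steps, the median shift is -5.2 kcal/mol and eight of ten fall between -6.4 kcal/mol and -4.2 kcal/mol; among those counted, this step lies at the upper end of that span.

On a further step of the class, the reaction energy at ωB97M-V/def2-TZVP is estimated as the one at B3LYP-D3(BJ)/def2-SVP less 5.2 kcal/mol, give or take 1.2 kcal/mol, as far as that span reaches from the median; that margin is on the change of level alone.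

For this step the rule yields -25.0 kcal/mol less 5.2 kcal/mol, that is -30.2 kcal/mol, where ωB97M-V/def2-TZVP gives -29.2 kcal/mol; the difference, 1.0 kcal/mol, is inside the margin.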